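`C[Si:6](C)(C)[C@@H:7]1[CH:4]=[CH:9][CH:2]=[C:1]1OC(F)(F)F>>C[Si:6](C)(C)[C:1]1(OC(F)(F)F)[CH:7]=[CH:4][CH:9]=[CH:2]1`

`C[Si:6](C)(C)[C@@H:7]1[CH:4]=[CH:9][CH:2]=[C:1]1c1ccco1>>C[Si:6](C)(C)[C:1]1(c2ccco2)[CH:7]=[CH:4][CH:9]=[CH:2]1`

Each of the two reactions drawn here, read from left to right, is a [1,5]-sigmatropic shift of a silyl group around a cyclopentadiene ring.

Same in both: a five-membered carbon ring with two double bonds, and a trimethylsilyl group on its one saturated carbon. Labels to keep straight: that saturated carbon is C7, which also carries one hydrogen, and the ring runs C7, C4, C9, C2, C1 and closes back on C7, making C1 and C7 direct neighbours. In the reactants the double bonds are C9-C4 and C1-C2. The drawn change is also shared: Si6-C1 forms and Si6-C7 breaks. In the ring, C7-C4 rises to a double bond, C2-C9 rises to a double bond, C1-C2 drops to a single bond and C9-C4 drops to a single bond. The one group that differs sits on C1, the atom where the new bond to Si6 forms. In the trifluoromethoxy member it is a trifluoromethoxy group, attached through its oxygen. In the 2-furyl member it is a 2-furyl ring, attached through the carbon beside that ring's oxygen. Each product is again a cyclopentadiene, with C1 as the saturated ring carbon, carrying both the trimethylsilyl group and the varied group. The hydrogen on C7 stays on C7.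

The barriers are given at B3LYP-D3(BJ)/def2-SVP, in the gas phase, all of them; a barrier means, for both members, the height above the reactant at its lowest located minimum; gaps of 1.0 kcal/mol or less are left uncalled; no structure is optimised anew for the other kind of energy: geometries and harmonic frequencies are those of B3LYP-D3(BJ)/def2-SVP; for the free energies every molecule counts as an ideal gas at 1 atm and 298.15 K. For the trifluoromethoxy member the barrier in electronic energy is 20.1 kcal/mol, for the 2-furyl member it is 17.4 kcal/mol: the two lie 2.7 kcal/mol apart, and the 2-furyl member has the lower barrier. In free energy one finds a barrier of 20.1 kcal/mol for the trifluoromethoxy member and of 18.6 kcal/mol for the 2-furyl member; between the two lies a gap of 1.5 kcal/mol, the 2-furyl member being the lower. With the change of the kind of energy the trifluoromethoxy member's barrier moves by 0.0 kcal/mol and the 2-furyl member's by +1.2 kcal/mol; the gap, the 2-furyl member's barrier less the trifluoromethoxy member's, goes from -2.7 kcal/mol to -1.5 kcal/mol: a move of 1.2 kcal/mol. With 132 pairs of 107 reactions of this class counted, the same change of the kind of energy moves a barrier by 0.5 kcal/mol in the median and a pair's gap by 0.3 kcal/mol, sizes without sign; eight of ten gaps move by 0.6 kcal/mol or less; 98 of the pairs have a gap that is called in electronic energy: in free energy the order is kept in 93 of these, turned round in none and too close to call in 5; the count takes in this pair too. If a further pair of this class is in question, take the gap in electronic energy as the estimate of the gap in free energy, usually to within 0.6 kcal/mol; the barriers themselves move somewhat further: 0.5 kcal/mol in the median against 0.3 kcal/mol, less than twice as far; how true the harmonic treatment is lies outside these numbers. Here the gap moves by 1.2 kcal/mol, which is beyond the allowance of 0.6 kcal/mol; the 2-furyl member has the lower barrier in electronic energy and in free energy alike: the order holds.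

How often such an estimate holds was counted on some computed cases of the class; for further cases it may hold less often.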